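`O=c1o[cH:6][cH:1][cH:2][c:5]1Cl.O=[N+]([O-])c1ccc([C:4]#[CH:7])cc1>>O=C1O[C@@H:6]2[CH:1]=[CH:2][C@@:5]1(Cl)[C:4](c1ccc([N+](=O)[O-])cc1)=[CH:7]2`

`O=c1o[cH:6][cH:1][cH:2][c:5]1Cl.[CH:4]#[CH:7]>>O=C1O[C@@H:6]2[CH:1]=[CH:2][C@@:5]1(Cl)[CH:4]=[CH:7]2`

One class holds both reactions shown: taken from left to right as drawn, either one is a Diels-Alder reaction of a 2-pyrone with an alkyne.

One group separates the two reactions: the 4-nitrophenyl member, drawn first, has a 4-nitrophenyl group where the hydrogen member, drawn second, has a hydrogen atom. On the left-hand side of each reaction stand two molecules: a pyrone ring with chlorine on C5, and an alkyne with its triple bond between C4 and C7. In the hydrogen member that alkyne is ethyne. On the right-hand side of each stands a single molecule, a bridged bicycle with C5 and C6 as its bridgeheads. In both members, two bonds form, C5-C4 and C6-C7, and no bond breaks. The ring double bonds C5-C2 and C1-C6 drop to single bonds. C2-C1 rises to a double bond. C4-C7 drops from a triple to a double bond. The changed group sits directly on C4, an atom whose bonds change: on the left-hand side this is an alkyne carbon, and on the right-hand side it is an alkene carbon bonded to C5. The nitro group of the 4-nitrophenyl member stands further off, at the opposite end of the benzene ring from C4.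

The reaction energies compared are electronic ones, from the single level B3LYP-D3(BJ)/def2-SVP; a difference of 1.0 kcal/mol or less is too close to call; above that, the lower reaction energy is the more negative or less positive one; structures are not part of the comparison: reactants and products are the gas-phase ones in both media; right-hand side less left-hand side, taken between the separate, relaxed molecules of the two sides: that is either member's reaction energy.

In the gas phase the reaction energy of the 4-nitrophenyl member is -33.9 kcal/mol and that of the hydrogen member -36.8 kcal/mol; the two differ by 2.9 kcal/mol, with the hydrogen member the lower.

The 4-nitrophenyl member has a reaction energy of -33.2 kcal/mol in a conductor-like polarizable continuum model of toluene, the hydrogen member one of -35.6 kcal/mol; the two differ by 2.4 kcal/mol, with the hydrogen member the lower.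

Subtracting the 4-nitrophenyl member's reaction energy from the hydrogen member's gives the energy of a formal exchange: the hydrogen member's reaction forwards, the 4-nitrophenyl member's backwards.

The step from the gas phase to the conductor-like model of toluene changes the reaction energy of the 4-nitrophenyl member by +0.7 kcal/mol and that of the hydrogen member by +1.2 kcal/mol; with its sign, the difference is -2.9 kcal/mol before and -2.4 kcal/mol after the change, 0.5 kcal/mol apart.

From 315 reactions of this class 533 pairs were formed and counted: one reaction energy shifts by 1.1 kcal/mol and a pair's difference by 0.3 kcal/mol (median sizes); in eight pairs out of ten the difference changes by 0.5 kcal/mol at most; a lower member is named in the gas phase in 414 pairs; in the conductor-like model of toluene that member stays lower in 395, gives way in none, and the call is too close in 19; this pair is part of that count.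

If the pair is a new one of this class, the difference in the gas phase serves as the estimate in the conductor-like model of toluene, to within 0.5 kcal/mol eight times out of ten; in 395 of the 414 ranked pairs the lower member stays the same; for a single reaction energy the median shift is 1.1 kcal/mol, two times the difference's 0.3 kcal/mol or more; the 0.5 kcal/mol reflects how the differences scatter, not how accurate the continuum model is.

The rule, applied to this pair, misses by 0.5 kcal/mol, within the 0.5 kcal/mol allowed; the hydrogen member stays the lower member, in the gas phase and in the conductor-like model of toluene.

How often such an estimate holds was counted on some computed cases of the class; for further cases it may hold less often.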